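What did the forecaster have in hand, and what was missing? It had the drawn structures, the list of bonds that change, and the question. It had no energy, no optimised distance, no bond order. The reactant `C=[C:5]1N[NH:4][CH2:1][O:6]1` is a ring of five atoms with a methylene group outside the ring on C5. The products are `[O:6]=[CH2:1]` and `C=[C:5]1N[NH:4]1`, the latter a ring of three atoms that keeps the outside methylene group. Reading the two sides against each other, N4-C5 forms, C5-O6 breaks and C1-N4 breaks, while C1-O6 rises to a double bond.

From this the forecaster reasoned that the carbonyl fragment would be the comfortable part of the change. It thought the small ring, with its nitrogen-nitrogen bond and its outside double bond, should be costly. The forecaster concluded that the step should be strongly endothermic and that the barrier would be high. It argued that such a step should have a late transition state, and that C1-N4 would already be long there while N4-C5 would be fairly short.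

What has to be known before any of this can be weighed? The geometry of the saddle point comes before the energies. There the reacting atoms form a ring of four atoms. How close has N4 come to C5? The optimised saddle point has an N4-C5 distance of 1.61 Å at the transition state, and the same contact ends as an N4-C5 distance of 1.39 Å at the product end of the path. On that distance, the blind forecast of 1.92 Å for N4-C5 at the transition state was 0.31 Å too long.

The next thing to ask about is the bond that ties N4 to the departing methylene carbon. The path begins from a C1-N4 distance of 1.45 Å at the reactant end of the path, and the saddle point shows a C1-N4 distance of 1.52 Å at the transition state. The forecast of 2.10 Å for C1-N4 was 0.58 Å too long.

And the other breaking bond, on which nothing was staked? In the calculation it goes from a C5-O6 distance of 1.37 Å at the reactant end of the path to a C5-O6 distance of 1.98 Å at the transition state.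

Distances alone do not say how much of each bond is left, and a second measure needs its definition: by bond order is meant the Wiberg bond order in the IAO basis, by charge the IAO charge, at B3LYP-D3(BJ)/def2-SVP. By that measure the bond order of C5-O6 at the transition state, 0.34, is smaller than that of C1-N4, 0.84. Counted as progress, N4-C5 has covered 64% of the way to its product bond order at the transition state, and C5-O6 has covered 66% of the way to its product bond order. For the third bond, C1-N4 has covered 18% of the way to its product bond order. As for the sequence, along the path N4-C5 changes before C1-N4, and along the path C1-N4 lags behind C5-O6. Does the oxygen carry the mark of its loosened bond? The charges give -0.34 e on O6 at the reactant end of the path and -0.60 e on O6 at the transition state. What remains is where the saddle point stands as a whole: on average the three forming and breaking bonds stand at 49% of their change in bond order. Concerning its place on the path, the blind forecast that the transition state would be late does not hold: the saddle point is central.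

Only now do the energies come in, and they need a convention: unless something else is named, an energy here is an electronic energy at ωB97M-V/def2-TZVP on geometries from B3LYP-D3(BJ)/def2-SVP in the gas phase, and a barrier is counted from the minimum at the reactant end of the path. How much does the whole change cost from end to end? The computed answer is a reaction energy in electronic energy between the minima at the two ends of the path at ωB97M-V/def2-TZVP//B3LYP-D3(BJ)/def2-SVP in the gas phase that comes to 35.6 kcal/mol. How high is the saddle point, and does the answer hang on the functional? Two other levels are at hand. One yields a barrier in electronic energy above the minimum at the reactant end of the path at B3LYP-D3(BJ)/def2-SVP in the gas phase that comes to 75.7 kcal/mol. Another yields a barrier in electronic energy above the minimum at the reactant end of the path at M06-2X/def2-TZVP//B3LYP-D3(BJ)/def2-SVP in the gas phase that comes to 77.4 kcal/mol. The value that counts for the comparison is a barrier in electronic energy above the minimum at the reactant end of the path at ωB97M-V/def2-TZVP//B3LYP-D3(BJ)/def2-SVP in the gas phase that comes to 76.9 kcal/mol. Against that height, the blind forecast of 55.0 kcal/mol for the barrier in electronic energy above the minimum at the reactant end of the path at ωB97M-V/def2-TZVP//B3LYP-D3(BJ)/def2-SVP in the gas phase was 21.9 kcal/mol too low.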